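Look at the groups on and next to the reacting atoms in `C[C:5](/[CH:9]=[N:2]/c1ccc(-c2ncco2)cc1)=[N+:7]=[N-:8]>>C[c:5]1[cH:9][n:2](-c2ccc(-c3ncco3)cc2)[n:8][n:7]1`. The step drawn here, read from left to right, is a ring closure of an alpha-diazoimine to a 1,2,3-triazole.

What sits on C5? Three things: a methyl group, the diazo unit, joined through N7, and C9. The diazo unit ends in N8, and as drawn N7 carries the formal positive charge and N8 the formal negative one. C9 carries one hydrogen and a double bond to N2. And N2? It bears an aryl group, a benzene ring with a second substituent para to N2. That substituent is an oxazole ring, joined through the carbon that lies between its oxygen and its nitrogen. Neither of these two rings holds a labelled atom, and both stand unchanged on the right-hand side.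

How many molecules take part? One: nothing leaves and nothing joins, and the two sides hold the same atoms. Now trace the reacting atoms as an open chain: N8, N7, C5, C9, N2, with N8 and N2 as its two ends. Which bond has to form? N2-N8 forms and joins those ends. As drawn, no bond breaks. N2-C9 and C5-N7 drop to single bonds, and C9-C5 gains double-bond character.

What is new in the product? It has a new five-membered ring. N2 now bears the aryl group, C9 and N8, while C5 keeps its methyl group and C9 its hydrogen. The formal charges on N7 and N8 are gone.

Both barriers are electronic energies in the gas phase, counted from the minimum at the reactant end of the path, on geometries from B3LYP-D3(BJ)/def2-SVP. At M06-2X/def2-TZVP this step's barrier is 11.1 kcal/mol, at ωB97M-V/def2-TZVP 8.9 kcal/mol: a move by -2.2 kcal/mol. Of its class 31 steps are computed alike: for them that move has a median of -2.2 kcal/mol, and eight of ten lie between -2.3 kcal/mol and -2.2 kcal/mol: this step lies at the upper edge of that span. For a next step of this class computed alike: add the class's median to the barrier at M06-2X/def2-TZVP and allow for 0.1 kcal/mol: in eight of ten or more of these steps the sum lay that near the barrier at ωB97M-V/def2-TZVP. On this step itself 11.1 kcal/mol with the median added gives 8.9 kcal/mol, 0.0 kcal/mol from the 8.9 kcal/mol at ωB97M-V/def2-TZVP: within that allowance; taken as it is, the barrier at M06-2X/def2-TZVP misses that at ωB97M-V/def2-TZVP by 2.2 kcal/mol; this step is itself among the 31 steps counted.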